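`[CH:1]#[N+:3][CH2-:7].CC(=O)[C:9](C)=[CH2:4]>>CC(=O)[C@:9]1(C)[CH2:7][N:3]=[CH:1][CH2:4]1`

`[CH:1]#[N+:3][CH2-:7].C[C:9](C=O)=[CH2:4]>>C[C@:9]1(C=O)[CH2:7][N:3]=[CH:1][CH2:4]1`

Taken from left to right as drawn, each of the two reactions is a 1,3-dipolar cycloaddition of a nitrile ylide to an alkene.

The acetyl member and the formyl member share one left-hand partner, the nitrile ylide, a chain of C1, N3 and C7 with a triple bond at the C1 end, a positive formal charge on N3 and a negative one on C7. The other left-hand partner in each is an alkene whose terminal methylene carbon C4 is double-bonded to C9, and C9 also bears a methyl group. On the right-hand side stands one molecule, a five-membered ring of C9, C7, N3, C1 and C4 with no formal charges. Two bonds form, C1-C4 and C7-C9, and C4-C9 drops to a single bond. The triple bond of the ylide stands as a carbon-nitrogen double bond in the ring. No bond breaks. The changed group is an acetyl group in the acetyl member and a formyl group in the formyl member. On both sides it sits directly on C9, an atom whose bonds change.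

Lower means more negative or less positive, and a lower member is named only where the two differ by more than 1.0 kcal/mol; the structures of reactants and products were optimised once, in the gas phase, and both media use them; a reaction energy is, for both members, the difference between the separate, relaxed molecules of the two sides, left-hand side subtracted from right-hand side; the level B3LYP-D3(BJ)/def2-SVP and electronic energy are common to the four reaction energies.

The acetyl member has a reaction energy of -66.9 kcal/mol in the gas phase, the formyl member one of -65.7 kcal/mol; the difference comes to 1.2 kcal/mol, and the lower value belongs to the acetyl member.

The acetyl member's reaction energy in a conductor-like polarizable continuum model of acetonitrile amounts to -66.6 kcal/mol, the formyl member's to -65.5 kcal/mol; the two differ by 1.1 kcal/mol, with the acetyl member the lower.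

The difference, the formyl member's reaction energy less the acetyl member's, is what a formal exchange would cost or give: the formyl member's reaction forwards together with the acetyl member's backwards.

As the medium changes, the acetyl member's reaction energy shifts by +0.3 kcal/mol, the formyl member's by +0.2 kcal/mol; the difference between the two changes by 0.1 kcal/mol, from +1.2 kcal/mol to +1.1 kcal/mol.

In this class, where 328 pairs of 315 reactions are counted, signs aside, the median is 0.5 kcal/mol for a reaction energy's shift and 0.4 kcal/mol for a difference's change, and 0.7 kcal/mol bounds the change in eight pairs out of ten; for the 225 pairs that can be ranked in the gas phase, the ranking in the conductor-like model of acetonitrile is the same in 216, reversed in none and too close to call in 9; this pair is one of the pairs counted for the class.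

In the case of one more pair from this class, estimate the difference in the conductor-like model of acetonitrile by the one in the gas phase; eight times out of ten the two lie within 0.7 kcal/mol; in 216 of the 225 ranked pairs the lower member stays the same; single reaction energies are shifted more, but less than twice as much: 0.5 kcal/mol against 0.4 kcal/mol in the median; what is measured is the change of medium, not the error of the continuum model.

This pair's own difference changes by 0.1 kcal/mol between the two settings, within the rule's 0.7 kcal/mol; in the gas phase as in the conductor-like model of acetonitrile, the lower reaction energy belongs to the acetyl member.

How often such an estimate holds was counted on some computed cases of the class; for further cases it may hold less often.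

With the geometries unchanged, a better level, ωB97M-V/def2-TZVP, gives gas-phase reaction energies of -73.8 kcal/mol for the acetyl member and -72.7 kcal/mol for the formyl member.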